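`CO[c:8]1[cH:5][cH:1]o[cH:6]1.C1CC1[CH:7]=[O:3]`

Six atoms make up the ring in which the bonds change: C1, C5, C8 and C6 from the furan, C7 and O3 from the aldehyde. The furan, `CO[c:8]1[cH:5][cH:1]o[cH:6]1`, is a five-membered ring of four carbons and one oxygen. Going round it, the carbons run C1, C5, C8, C6, and the ring oxygen joins C6 back to C1. C8 carries a methoxy group, while C5, C1 and C6 each carry a hydrogen. C1 and C6 are therefore the two carbons that flank the ring oxygen, and C6 is the one next to the methoxy-bearing C8.

The other molecule is cyclopropanecarbaldehyde, `C1CC1[CH:7]=[O:3]`. C7 is its carbonyl carbon and O3 its carbonyl oxygen, and C7 carries one hydrogen and a cyclopropyl group.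

In this step C6-C7 forms as a new carbon-carbon bond, and C1-O3 forms as a new carbon-oxygen bond. In the same step C7-O3 drops to a single bond, C6-C8 and C5-C1 each drop to a single bond, and C8-C5 rises to a double bond.

The product, `CO[C:8]1=[CH:5][C@H:1]2O[C@@H:6]1[C@@H:7](C1CC1)[O:3]2`, is a bridged bicycle with seven ring atoms. C1 and C6 are the bridgeheads, and three bridges join them: the former furan oxygen, the pair C5 and C8, and the pair C7 and O3. The methoxy group stays on C8, which is now one end of the ring double bond, and C5, with its hydrogen, is the other end. The cyclopropyl group stays on C7, which now stands between bridgehead C6 and O3 and keeps its hydrogen. C1 ends up bonded to two oxygens, the former furan oxygen and O3.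

33 reactions that we have computed ourselves make up a card of this reaction's class: each, as drawn, a hetero-Diels-Alder reaction of a diene with a heterodienophile, each with a path that joins its two ends; all of them are computed here along the path that takes the endo approach, and pair a furan with an aliphatic aldehyde. Energies are electronic energies at ωB97M-V/def2-TZVP//B3LYP-D3(BJ)/def2-SVP in the gas phase; a barrier counts from the separated molecules. From 14.3 kcal/mol to 28.6 kcal/mol run the middle eight tenths of the card's barriers; the median of all is 26.1 kcal/mol. Tried on its own members, each left out in turn, the median of the others misses the calculated barrier by 4.6 kcal/mol on the mean; 42% of these estimates lie within two kcal/mol. This reaction's own estimate, made without it, is 26.3 kcal/mol. Calculated, the barrier is 22.5 kcal/mol. That lies inside the span of the card's middle eight tenths. The estimate is 3.8 kcal/mol too high; this miss is smaller than the card's mean error, 4.6 kcal/mol. At the saddle point, for C6-C7 eight of ten of the card's reactions have 1.83 Å to 1.95 Å, the card estimates 1.88 Å, and the calculation gives 1.85 Å; for C1-O3 eight of ten of the card's reactions have 1.90 Å to 2.07 Å, the card estimates 1.97 Å, and the calculation gives 2.04 Å. By how far its bonds have changed, this is a central transition state.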